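Student: Which bonds change in `[H]/[N:9]=[CH:5]/C.C=[CH:1][C:7](C)(O)[OH:8]>>C[C:7](O)=[O:8].C=[CH:1][CH:5](C)[NH2:9]`, and how high is the barrier of that step?

Tutor: C1-C5 and H8-N9 have to form, and C7-C1 and O8-H8 have to break. In this step a carbon-carbon bond forms, a hydrogen-nitrogen bond forms, a carbon-carbon bond breaks, a hydrogen-oxygen bond breaks, a carbon-oxygen single bond becomes a double bond and a carbon-nitrogen double bond becomes a single bond; the steps of its class, steps that start from two molecules, taken from a public data set and computed anew, all share this pattern of bonds between the same elements. Membership goes by the changing bonds and by which of them share an atom, not by what else the molecules bear; the largest member has 10 non-hydrogen atoms.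

Take the two molecules in turn; both are neutral as drawn. One is an imine: C5 carries a methyl group and a hydrogen and stands in a double bond to N9, and N9 carries a hydrogen of its own. The other is a diol with both hydroxyl groups on one carbon: C7 carries those two groups, a methyl group and a vinyl group. The vinyl group is attached through C1, its inner carbon, whose neighbour is a methylene end. H8 is the hydrogen of the hydroxyl group on O8. C7-O8 rises to a double bond, and C5-N9 drops to a single bond. At the saddle point the reacting atoms form a ring of six atoms, made up of C1, C5, N9, H8, O8 and C7. The products are acetic acid, where C7 now bears O8 as its carbonyl oxygen, and an amine, where C5 now bears the vinyl group through C1 and N9 now bears the former H8 as its second hydrogen.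

Both barriers count from the separated molecules, at B3LYP-D3(BJ)/def2-SVP, with geometries and harmonic frequencies of that level, as ideal gases at 298.15 K and 1 atm each; in this class two molecules meet at the saddle point. Zero-point energy, thermal enthalpy and entropy all change on the way up; the first two changes, and minus the temperature times the third, make the electronic barrier a free energy of activation. In free energy the barrier of this step reads 49.5 kcal/mol, in electronic energy 36.2 kcal/mol: they differ by the correction, +13.3 kcal/mol. By itself the entropy term is +14.0 kcal/mol: two molecules that moved freely are one unit at the saddle point, and that motion is now vibration. Among 129 steps of this class the correction runs from +9.9 kcal/mol to +12.4 kcal/mol in four cases of five, with +11.1 kcal/mol as its median; the step told here lies over that range. With 11.1 kcal/mol added, the electronic barrier met the barrier in free energy within 1.3 kcal/mol in at least four of five counted steps; the same serves for a further step of the class. Applied here the rule yields 47.3 kcal/mol, the calculation 49.5 kcal/mol; that leaves 2.2 kcal/mol, which is outside the margin.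

How often such an estimate holds was counted on some computed cases of the class; for further cases it may hold less often.

With the geometries unchanged, a better level, ωB97M-V/def2-TZVP, gives this step an electronic barrier of 48.3 kcal/mol.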